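`C/[N:5]=[N+:4](\C)[N-:6]C(=O)C(F)(F)F.c1cc([C:7]#[CH:2])co1>>C[N:5]1[N:4](C)[N:6](C(=O)C(F)(F)F)[C:7](c2ccoc2)=[CH:2]1`

`C/[N:5]=[N+:4](\C)[N-:6]C(=O)C(F)(F)F.COC[C:7]#[CH:2]>>COC[C:7]1=[CH:2][N:5](C)[N:4](C)[N:6]1C(=O)C(F)(F)F`

As drawn, from left to right, either reaction is a 1,3-dipolar cycloaddition of an azimine to an alkyne.

The one change between the two structures is the group on C7 of the alkyne: a 3-furyl group in the 3-furyl member, a methoxymethyl group in the methoxymethyl member. The 3-furyl group is a five-membered furan ring with one oxygen, joined to C7 through a ring carbon that has no bond to that oxygen. The methoxymethyl group is joined to C7 through a methylene carbon, which bears a methoxy group. In both members the alkyne is terminal: C2 carries a hydrogen and is triply bonded to C7. The azimine is common to both members and contains a chain of three nitrogens. N5 bears a methyl group and is double-bonded to N4; N4 bears a methyl group and a formal positive charge; N6 bears a formal negative charge and a trifluoroacetyl group. In both members two bonds form, N5-C2 and N6-C7, and none breaks as drawn. N5-N4 drops to a single bond, and C2-C7 goes from a triple to a double bond. The varied group sits on C7, an atom that gains a bond to nitrogen. Each product is a five-membered ring of three nitrogens and two carbons with no formal charge, in the sequence N5, N4, N6, C7, C2. The methyl groups and the trifluoroacetyl group keep their nitrogens.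

The geometries come from B3LYP-D3(BJ)/def2-SVP for both levels; a gap is called only where it is larger than 1.0 kcal/mol; both members' barriers are counted from the separated molecules; electronic energy and the gas phase hold for every barrier here.

At B3LYP-D3(BJ)/def2-SVP one finds a barrier of 6.7 kcal/mol for the 3-furyl member and of 3.5 kcal/mol for the methoxymethyl member, a gap of 3.2 kcal/mol with the methoxymethyl member as the lower.

At B3LYP-D3(BJ)/def2-TZVP the barrier is 12.5 kcal/mol for the 3-furyl member and 9.6 kcal/mol for the methoxymethyl member, a gap of 2.9 kcal/mol with the methoxymethyl member as the lower.

Between B3LYP-D3(BJ)/def2-SVP and B3LYP-D3(BJ)/def2-TZVP the two barriers move by +5.8 kcal/mol (the 3-furyl member) and +6.1 kcal/mol (the methoxymethyl member); the methoxymethyl member's barrier less the 3-furyl member's makes a gap of -3.2 kcal/mol before the change and of -2.9 kcal/mol after, a move of 0.3 kcal/mol.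

For the 532 pairs counted in this class, which 359 reactions make up, barriers move by 5.1 kcal/mol in the median, gaps by 0.6 kcal/mol, each taken without its sign; in eight of ten pairs the gap moves by 1.4 kcal/mol at most; where the gap is called at B3LYP-D3(BJ)/def2-SVP, in 355 pairs, the order holds at B3LYP-D3(BJ)/def2-TZVP in 311, turns in none and is too close to call in 44; this pair is one of those counted.

Where a further pair of the class comes in, what the gap is at B3LYP-D3(BJ)/def2-SVP serves as the estimate at B3LYP-D3(BJ)/def2-TZVP, and 1.4 kcal/mol is what eight of ten keep within; against a gap's 0.6 kcal/mol, a barrier's own median move is 5.1 kcal/mol: twice as much or more; the 1.4 kcal/mol comes from the spread of the gaps' moves and holds nothing of the error of either level.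

For this pair the gap's move is 0.3 kcal/mol: within the 1.4 kcal/mol of eight in ten; the pair's order holds: the methoxymethyl member has the lower barrier at B3LYP-D3(BJ)/def2-SVP and at B3LYP-D3(BJ)/def2-TZVP.

How often such an estimate holds was counted on some computed cases of the class; for further cases it may hold less often.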